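`c1coc(-c2cc[n:8][c:9]([N:5]=[N+:6]=[N-:4])c2)n1`

One bond has to be made in this step: N8-N4, between the ring nitrogen N8 and the terminal nitrogen N4 of the azide group. No bond has to be broken. Two bonds stay in place and shift in order only: C9-N5 goes up, N6-N4 goes down.

Where do these atoms stand in the drawn molecules? The reaction as drawn is `c1coc(-c2cc[n:8][c:9]([N:5]=[N+:6]=[N-:4])c2)n1>>c1coc(-c2cc[n:8]3[n:4][n:6][n:5][c:9]3c2)n1`. As drawn, from left to right, this step is an azide-tetrazole ring closure.

On the left, a pyridine ring carries the azide group on C9, the carbon next to the ring nitrogen N8. The chain runs from C9 through N5 and N6 to N4, with the formal positive charge on N6 and the formal negative charge on N4. An oxazole ring stands opposite N8 and is drawn the same on both sides of the arrow. On the right, a new five-membered ring is drawn, fused to the six-membered one. Its atoms, taken in turn, are N8, N4, N6, N5 and C9. N5 stays bonded to C9, and N6 stays bonded to both N5 and N4. The right side carries no formal charges.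

Four things are open. How high is the barrier to closing that ring? Where along the path does the transition state lie? In how many stages does the path run? And what separates its two ends in energy? Unless something else is named, an energy here is an electronic energy at B3LYP-D3(BJ)/def2-SVP in the gas phase, and a barrier is counted from the minimum at the reactant end of the path. By bond order is meant the Wiberg bond order in the IAO basis.

The atoms to look at along the path are N8 and N4, whose distance and bond order tell how far the new bond has come. On the climb toward the top, at 26% of the stretch of the path in which the bonds change the electronic energy at B3LYP-D3(BJ)/def2-SVP in the gas phase is 18.9 kcal/mol above the minimum at the reactant end of the path, with N8-N4 at 2.20 Å (bond order 0.24).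

How high is the top itself? The closure of the ring has a 20.5 kcal/mol barrier in electronic energy above the minimum at the reactant end of the path at B3LYP-D3(BJ)/def2-SVP in the gas phase. Beside it stands a 20.1 kcal/mol barrier in electronic energy above the minimum at the reactant end of the path at ωB97M-V/def2-TZVP//B3LYP-D3(BJ)/def2-SVP in the gas phase.

Where on the path does that top stand? The transition state lies at 47% of the stretch of the path in which the bonds change. Judged by how far the bond changes have come, the transition state is early.

And how many stages are there? The path runs in one stage. On the far side of the top, the new bond is the one to keep in view. N8-N4 is half changed at 60% of the stretch of the path in which the bonds change.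

How does the path look toward the right-hand structure, and what lies between its two ends? The atoms to watch once more are N8 and N4, and here at 99% of the stretch of the path in which the bonds change the electronic energy at B3LYP-D3(BJ)/def2-SVP in the gas phase is 4.8 kcal/mol above the minimum at the reactant end of the path, with N8-N4 at 1.42 Å (bond order 1.11). The point at 99% of that stretch is not the path's end: its energy stands 4.1 kcal/mol above the minimum at the product end of the path. The step comes out with a reaction energy of 0.7 kcal/mol in electronic energy between the minima at the two ends of the path at B3LYP-D3(BJ)/def2-SVP in the gas phase. This step's reaction energy is better taken from ωB97M-V/def2-TZVP, which on the same geometries gives -4.7 kcal/mol. In electronic energy the step is therefore downhill, not uphill.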